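`[N-:8]=[N+:3]=[O:5].C[Si](C)(C)[C:4](C)=[CH2:2]>>C[Si](C)(C)[C@@:4]1(C)[O:5][N:3]=[N:8][CH2:2]1`

`[N-:8]=[N+:3]=[O:5].CC(=O)[C:4](C)=[CH2:2]>>CC(=O)[C@@:4]1(C)[O:5][N:3]=[N:8][CH2:2]1`

As drawn, from left to right, either reaction is a 1,3-dipolar cycloaddition of nitrous oxide to an alkene.

One group is swapped: the trimethylsilyl member has a trimethylsilyl group on C4, the acetyl member an acetyl group there, and the rest of the two drawings is identical. Nitrous oxide is the three-atom partner in both: N3 stands in the middle, formally positive, with N8 at one end, formally negative, and O5 at the other. In the alkene partner, C2 is a terminal methylene double-bonded to C4, and C4 also carries a methyl group and the varied group. In the trimethylsilyl member, that group is a silicon with three methyls, attached to C4 through the silicon. In the acetyl member, it is a carbonyl carbon bearing a methyl, attached to C4 through that carbon. Two bonds form in both reactions: O5-C4 and N8-C2. C4-C2 drops to a single bond, and so does O5-N3. The changed group sits directly on C4, an atom that gains a bond. The acetyl carbonyl is drawn unchanged. Each product is a five-membered ring of C4, O5, N3, N8 and C2, with a double bond between N3 and N8, and C4 keeps its methyl and the varied group.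

Which barrier is the lower is said only for gaps over 1.0 kcal/mol; both members' barriers are counted from the separated molecules; one set of geometries, from B3LYP-D3(BJ)/def2-SVP, serves both kinds of energy, and the harmonic frequencies come from there too; the level B3LYP-D3(BJ)/def2-SVP and the gas phase apply to every barrier here; for the free energies every molecule counts as an ideal gas at 1 atm and 298.15 K; at the saddle point the two molecules move as one: of two molecules' translation and rotation only one molecule's is left, and the free energy counts that loss where the electronic energy does not.

The trimethylsilyl member's barrier stands at 19.9 kcal/mol and the acetyl member's at 22.7 kcal/mol in electronic energy: the two lie 2.8 kcal/mol apart, and the trimethylsilyl member has the lower barrier.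

The barriers in free energy are 31.8 kcal/mol for the trimethylsilyl member and 34.7 kcal/mol for the acetyl member, a gap of 2.9 kcal/mol with the trimethylsilyl member as the lower.

From electronic energy to free energy the trimethylsilyl member's barrier moves by +11.9 kcal/mol and the acetyl member's by +12.0 kcal/mol; the gap, the acetyl member's barrier less the trimethylsilyl member's, goes from +2.8 kcal/mol to +2.9 kcal/mol: a move of 0.1 kcal/mol.

Taking the counted pairs of the class together, 214 pairs of 201 reactions, a single barrier moves by a median of 12.1 kcal/mol, the gap of a pair by a median of 0.3 kcal/mol, signs left aside; eight of ten gaps stay within 0.7 kcal/mol; where the gap is called in electronic energy, in 120 pairs, the order holds in free energy in 103, turns in none and is too close to call in 17; this pair is one of those counted.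

When a further pair of the class is taken up, the gap in electronic energy carries over to free energy as it is, within 0.7 kcal/mol in eight cases of ten; against a gap's 0.3 kcal/mol, a barrier's own median move is 12.1 kcal/mol: twice as much or more; how true the harmonic treatment is lies outside these numbers.

With 0.1 kcal/mol, the move of this pair's gap lies within the allowance of 0.7 kcal/mol; and the order stands: the lower barrier is the trimethylsilyl member's in electronic energy and in free energy.

How often such an estimate holds was counted on some computed cases of the class; for further cases it may hold less often.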